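`C/[CH:8]=[CH:1]/[CH-:4][N+:2](c1ccc(C#N)cc1)=[CH2:5]>>C[C@H:8]1[CH2:5][N:2](c2ccc(C#N)cc2)[CH:4]=[CH:1]1`

`C/[CH:8]=[CH:1]/[CH-:4][N+:2](C1CCCC1)=[CH2:5]>>C[C@H:8]1[CH2:5][N:2](C2CCCC2)[CH:4]=[CH:1]1`

Read from left to right, both reactions drawn here are of one class: each is a 1,5-electrocyclisation of a C-vinyl azomethine ylide.

The 4-cyanophenyl member and the cyclopentyl member share one reacting chain of five atoms: C8, C1, C4, N2 and C5. In each reactant, C5 is a methylene end doubly bonded to N2, which carries the formal positive charge. C4 carries the formal negative charge and is singly bonded to C1, C1 is doubly bonded to C8, and C8 bears a methyl group. The drawn change closes this chain between its two ends: C5-C8 forms as the new bond, and no bond breaks. In the same step, C4-C1 rises to a double bond, while N2-C5 and C1-C8 each drop to a single bond. Each product is a neutral five-membered ring containing one nitrogen atom and one carbon-carbon double bond, with a methyl-bearing stereocentre.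

The one group that is changed stands on N2, next to C5, an end of the new bond, and it stays on N2 in the product. In the 4-cyanophenyl member, that group is a benzene ring with a cyano group para to the point of attachment. In the cyclopentyl member, it is a saturated carbocycle of five carbon atoms.

Both kinds of energy are computed on one set of geometries, optimised at B3LYP-D3(BJ)/def2-SVP, with the harmonic frequencies from there; every barrier below is computed at B3LYP-D3(BJ)/def2-SVP in the gas phase; a barrier means, for both members, the height above the reactant at its lowest located minimum; two barriers that lie 1.0 kcal/mol or less apart count as too close to call; the free energies are for 298.15 K, each molecule taken as an ideal gas at 1 atm.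

The 4-cyanophenyl member's barrier stands at 8.4 kcal/mol and the cyclopentyl member's at 11.0 kcal/mol in electronic energy; the gap is 2.6 kcal/mol, and the lower barrier is the 4-cyanophenyl member's.

In free energy the barrier is 9.6 kcal/mol for the 4-cyanophenyl member and 11.9 kcal/mol for the cyclopentyl member; the 4-cyanophenyl member's is the lower by 2.3 kcal/mol.

Going from electronic energy to free energy, the barrier of the 4-cyanophenyl member moves by +1.2 kcal/mol, that of the cyclopentyl member by +0.9 kcal/mol; with its sign, as the cyclopentyl member's barrier less the 4-cyanophenyl member's, the gap reads +2.6 kcal/mol and then +2.3 kcal/mol: a move of 0.3 kcal/mol.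

With 154 pairs of 112 reactions of this class counted, a gap moves by 0.3 kcal/mol in the median where a barrier moves by 0.3 kcal/mol (sizes alone), and by 0.5 kcal/mol or less in eight pairs of ten; of the 79 pairs whose gap is called in electronic energy, the order in free energy is the same in 75, the reverse in none and too close to call in 4; this pair is one of those counted.

Turning to a further pair of the class, the gap in electronic energy carries over to free energy as it is, within 0.5 kcal/mol in eight cases of ten; the barriers themselves move no further in this class: 0.3 kcal/mol in the median against 0.3 kcal/mol; what is counted is what the change of the kind of energy does to a pair's gap, not the error of the harmonic treatment.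

This pair's gap moves by 0.3 kcal/mol, within the allowance of 0.5 kcal/mol; the pair's order holds: the 4-cyanophenyl member has the lower barrier in electronic energy and in free energy.

How often such an estimate holds was counted on some computed cases of the class; for further cases it may hold less often.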